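`C[SiH:2](C)[C:4](c1cccc([N+](=O)[O-])c1)=[O:1]`

What has to happen to the bonds when the silicon group in this molecule passes from carbon to oxygen, and what is each molecule as drawn?

Two bonds are at stake, Si2-O1 and Si2-C4, in the reaction as drawn: `C[SiH:2](C)[C:4](c1cccc([N+](=O)[O-])c1)=[O:1]>>C[SiH:2](C)[O:1][C:4]c1cccc([N+](=O)[O-])c1`. As drawn, from left to right, this step is a 1,2-shift of silicon from carbon to oxygen in an acylsilane.

On the left stands a carbonyl compound: C4 is the carbonyl carbon, doubly bonded to O1 and singly bonded to Si2. Si2 belongs to a dimethylsilyl group: it carries two methyl groups and one hydrogen. The remaining substituent on C4 is a benzene ring, and a nitro group stands on that ring meta to C4. O1 has no bond to silicon in this molecule. Both ends of the new bond, Si2 and O1, are attached to C4 in the reactant, one atom apart across the carbonyl carbon.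

On the right stands an isomer made of the same atoms, with a chain that runs from Si2 through O1 to C4. Si2-O1 is the new bond, and Si2-C4 is lost. C4-O1 drops to a single bond. C4 is drawn with two bonds, one to O1 and one to the ring, and with no hydrogen on it: a carbene carbon, with no formal charge.

Each reaction energy is the difference between the reactant and the product, each at its lowest located minimum: what the product side has, less what the reactant side has; everything here is at B3LYP-D3(BJ)/def2-SVP in the gas phase, the geometries and harmonic frequencies too; throughout this class one molecule becomes another. In electronic energy the reaction energy is 30.9 kcal/mol, with zero-point energy 30.2 kcal/mol: this step's correction comes to -0.7 kcal/mol. Every vibration keeps some energy even at absolute zero, its zero-point energy; as many molecules leave as entered, and what changes is how stiff the vibrations are. Over all 14,077 computed steps in which one molecule becomes another, whatever their class, none larger than 26 non-hydrogen atoms, 0.0 kcal/mol is the median correction, and from -0.9 kcal/mol to +1.8 kcal/mol lie four in five; without a class to go by, the estimate is the electronic reaction energy itself, give or take 1.8 kcal/mol. Set apart as this class, 105 counted steps show a median correction of -0.7 kcal/mol, with -0.9 kcal/mol to -0.3 kcal/mol for four in five; this step's own correction lies inside that range. The class's rule gives a further step's reaction energy with zero-point energy as its electronic reaction energy less 0.7 kcal/mol, give or take 0.4 kcal/mol, as far as that range reaches from the median; the margins told here describe the correction's spread, not the reaction energy's accuracy. Worked on this step, the rule by the count of molecules keeps 30.9 kcal/mol; computed: 30.2 kcal/mol; 0.7 kcal/mol apart, inside the count's margin of 1.8 kcal/mol. With the class's median, 30.9 kcal/mol less 0.7 kcal/mol, the estimate for this step, 30.2 kcal/mol, meets the computed value to the tenth; of the two the class's rule lands nearer.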